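Read the groups on the reacting atoms off the drawing: `C[C:6]#[N+:4][N-:7][C:8](c1cccc(C(F)(F)F)c1)=[O:3]>>C[c:6]1[n:4][n:7][c:8](-c2cccc(C(F)(F)F)c2)[o:3]1`. As drawn, from left to right, this step is a ring closure of an N-acyl nitrile imine to a 1,3,4-oxadiazole.

In the reactant, C6 carries a methyl group and a triple bond to N4, and nothing else. N4 bears the formal positive charge and is bonded to C6 and N7. N7 bears the formal negative charge and is bonded to N4 and C8. C8 is the carbon of the acyl group: it holds O3 by a double bond, N7 by a single bond, and a benzene ring as its third partner. That benzene ring has a trifluoromethyl group meta to C8. No hydrogen stands on C6, N4, N7, C8 or O3. The two formal charges cancel, and the reactant is neutral overall.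

These five atoms make an open chain that runs C6, N4, N7, C8, O3, so its two ends are C6 and O3. Closing that chain means joining the ends: C6-O3 forms, and it is the new bond of the step. No bond breaks outright. The other three bonds that change stay in place with a new order. C6-N4, a triple bond as drawn, drops to a double bond. N7-C8 rises to a double bond. C8-O3 drops to a single bond. None of the bonds of the methyl group, the benzene ring or the trifluoromethyl group changes.

The product is a neutral molecule with a new five-membered ring and no formal charges. In that ring C6 now bears the methyl group, C8 bears the benzene ring, and O3 is bonded to both.

Both barriers are electronic energies in the gas phase, counted from the reactant at its lowest located minimum, on geometries from B3LYP-D3(BJ)/def2-SVP. This step's barrier is 8.1 kcal/mol at B3LYP/def2-SVP and 7.3 kcal/mol at B3LYP-D3(BJ)/def2-SVP: it moves by -0.8 kcal/mol. Of its class 97 steps are computed alike: for them that move has a median of -1.1 kcal/mol, and eight of ten lie between -1.2 kcal/mol and -0.8 kcal/mol: this step lies at the upper edge of that span. For a next step of this class computed alike: add the class's median to the barrier at B3LYP/def2-SVP and allow for 0.3 kcal/mol: in eight of ten or more of these steps the sum lay that near the barrier at B3LYP-D3(BJ)/def2-SVP. This step's own sum, 7.0 kcal/mol, misses its barrier at B3LYP-D3(BJ)/def2-SVP by 0.3 kcal/mol: within the allowance; without the median added the miss is 0.8 kcal/mol; this step is one of the 97 steps counted.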